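Notes to self on the proton shift in `C=C(N)[N:2](C)[CH3:1]`. Start with what the drawing shows. N2 is a tertiary amine nitrogen carrying two methyl groups and the central carbon of a small alkene unit; that same carbon also bears a primary amino group and a terminal methylene. C1 is one of the two methyl carbons on N2, and H1 is one of its hydrogens. The reacting atoms are therefore direct neighbours: C1 is bonded to N2, and H1 moves from one to the other.

Written out with labels, the step is `C=C(N)[N:2](C)[CH3:1]>>C=C(N)[N@H+:2](C)[CH2-:1]`. C1-H1 breaks and N2-H1 forms, and nothing else in the skeleton is redrawn. In the product `C=C(N)[N@@H+:2]([CH2-:1])C`, N2 has four substituents and a formal positive charge, while C1 is left with two hydrogens and a formal negative charge, right next to each other. N2 also becomes a stereocentre as drawn.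

The geometries, meaning the saddle point and the minima on both sides, were optimised at B3LYP-D3(BJ)/def2-SVP in the gas phase; the other levels are single points on those structures. For the convention: energies are given in electronic energy at B3LYP-D3(BJ)/def2-SVP in the gas phase, unless something else is named, and a barrier is counted from the minimum at the reactant end of the path.

Questions to keep open. How high is the barrier for this shift? How does the number differ once the level is swapped?

Shifts before absolute values. Taking the level that shares the basis set of the geometry's own: set against B3LYP-D3(BJ)/def2-SVP, B3LYP/def2-SVP//B3LYP-D3(BJ)/def2-SVP moves the barrier, counted from the minimum at the reactant end of the path, by 0.5 kcal/mol, which counts as about the same, both in electronic energy in the gas phase. Then the other single-point level: set against B3LYP-D3(BJ)/def2-SVP, M06-2X/def2-TZVP//B3LYP-D3(BJ)/def2-SVP lowers the barrier, counted from the minimum at the reactant end of the path, by 1.4 kcal/mol, both in electronic energy in the gas phase.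

Now the barriers themselves, same order of levels: on the geometries optimised at B3LYP-D3(BJ)/def2-SVP, the saddle point's and those of the minima on both sides, the barrier in electronic energy above the minimum at the reactant end of the path in the gas phase comes to 86.1 kcal/mol at B3LYP-D3(BJ)/def2-SVP, 86.6 kcal/mol at B3LYP/def2-SVP and 84.7 kcal/mol at M06-2X/def2-TZVP.

How does the product minimum sit relative to the reactant minimum? At the geometry's own level the computed value is a reaction energy of 73.6 kcal/mol in electronic energy between the minima at the two ends of the path at B3LYP-D3(BJ)/def2-SVP in the gas phase. The first single point yields a reaction energy of 74.5 kcal/mol in electronic energy between the minima at the two ends of the path at B3LYP/def2-SVP//B3LYP-D3(BJ)/def2-SVP in the gas phase. The remaining single point has a reaction energy of 69.7 kcal/mol in electronic energy between the minima at the two ends of the path at M06-2X/def2-TZVP//B3LYP-D3(BJ)/def2-SVP in the gas phase.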